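Start with what sits where. The diazo partner `C[CH:2]=[N+:4]=[N-:6]` has a methyl group and one hydrogen on its carbon C2, next to N4, and N6 stands at the open end of the chain. The alkene `C[C:1](C1CCC1)=[CH2:7]` has two unlike ends: C7 is a plain methylene, while C1 carries a methyl group and a cyclobutyl ring.

Put the two partners together and a five-membered ring closes, with two new bonds. The alkene can meet the diazo chain either way round. Paths 1 and 2 join C2 to C7 and N6 to C1, and paths 3 and 4 join C2 to C1 and N6 to C7. In every case C2-N4 drops to a single bond, and the alkene bond between C1 and C7 drops to a single bond. Within each pair the new bonds are the same, and the difference lies in the configuration at the two new stereocentres, C2 and C1. Path 3 leads to `C[C@H:2]1[N:4]=[N:6][CH2:7][C@:1]1(C)C1CCC1` and path 4 to its diastereomer `C[C@@H:2]1[N:4]=[N:6][CH2:7][C@:1]1(C)C1CCC1`, with C2 and C1 bonded to each other in the ring. Path 2 leads to `C[C@@H:2]1[CH2:7][C@:1](C)(C2CCC2)[N:6]=[N:4]1` and path 1 to its diastereomer `C[C@H:2]1[CH2:7][C@:1](C)(C2CCC2)[N:6]=[N:4]1`, with the methylene C7 between those two centres.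

The forecaster reasoned that C2 would act as the nucleophilic end and would want the methylene C7, which it took, probably mistakenly, for the electron-poorer end of the alkene (the two alkyl groups on C1 tend to make C7 the electron-richer one). It reasoned that N6 would then close onto C1. It thought that C1 would tolerate a partial positive charge well with its two groups. It expected paths 1 and 2 to have the lower barriers. It reasoned that paths 3 and 4 would sit clearly higher because C2 would have to bond to C1 and bring its methyl group up against both groups there. It assumed that the methyl group on C2 would be trans to the cyclobutyl group in paths 1 and 3 and cis in paths 2 and 4. It judged that the cis arrangement would cost more. It expected path 1 to lie below path 2, and it expected path 4 to be the highest of the four.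

Energies are given in electronic energy at ωB97M-V/def2-TZVP//B3LYP-D3(BJ)/def2-SVP in the gas phase and a barrier is counted from the separated molecules, unless something else is named. As to the four barriers, the blind forecast that the barriers would rise in the order path 1, path 2, path 3 and path 4 holds as far as the calculation tells them apart: in rising order of the barrier in electronic energy above the separated molecules at ωB97M-V/def2-TZVP//B3LYP-D3(BJ)/def2-SVP in the gas phase: path 2, 14.9 kcal/mol, and path 1, 15.2 kcal/mol, about the same; path 3, 17.7 kcal/mol, and path 4, 18.5 kcal/mol, about the same.

Take the pair that joins C2 to C7. The barrier in electronic energy above the separated molecules at ωB97M-V/def2-TZVP//B3LYP-D3(BJ)/def2-SVP in the gas phase of path 1 and that of path 2 lie 0.3 kcal/mol apart, which counts as about the same. Path 2 and path 1 lie too close to name a winner. Now set path 3 beside path 2: the barrier in electronic energy above the separated molecules at ωB97M-V/def2-TZVP//B3LYP-D3(BJ)/def2-SVP in the gas phase of path 2 lies 2.8 kcal/mol below that of path 3. Path 4 goes beside path 2 in the same way: the barrier in electronic energy above the separated molecules at ωB97M-V/def2-TZVP//B3LYP-D3(BJ)/def2-SVP in the gas phase of path 2 lies 3.6 kcal/mol below that of path 4. The series as a whole covers a range of 3.6 kcal/mol between the lowest and the highest value of the barrier in electronic energy above the separated molecules at ωB97M-V/def2-TZVP//B3LYP-D3(BJ)/def2-SVP in the gas phase in the series.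

What do the transition states look like? At each one the reacting atoms form a ring of five atoms. By bond order is meant the Wiberg bond order in the IAO basis, at B3LYP-D3(BJ)/def2-SVP. Path 3 has C2-C1 at 2.29 Å and N6-C7 at 2.24 Å at the transition state of path 3. C2-C1 has made 35% of its change in bond order, and N6-C7 has made 33% of its change in bond order. C2-C1 and N6-C7 are about equally far along at the transition state of path 3. Turning to path 2, the optimised structure has C2-C7 at 2.25 Å and N6-C1 at 2.33 Å at the transition state of path 2. C2-C7 has made 34% of its change in bond order, and N6-C1 has made 27% of its change in bond order. Path 4 comes to C2-C1 at 2.28 Å and N6-C7 at 2.24 Å at the transition state of path 4. C2-C1 has made 35% of its change in bond order, and N6-C7 has made 33% of its change in bond order. At the transition state of path 4, C2-C1 and N6-C7 are about equally far along. Path 1 shows C2-C7 at 2.25 Å and N6-C1 at 2.33 Å at the transition state of path 1. C2-C7 has made 34% of its change in bond order, and N6-C1 has made 27% of its change in bond order. Across the set, the transition state is early in all four paths.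

Each path ends at its own ring product. In the calculation the four products stand in rising order of the reaction energy in electronic energy between the separate, relaxed molecules of the two sides at ωB97M-V/def2-TZVP//B3LYP-D3(BJ)/def2-SVP in the gas phase: path 2, -43.5 kcal/mol, and path 1, -43.4 kcal/mol, about the same; path 4, -39.2 kcal/mol, and path 3, -38.9 kcal/mol, about the same. Does the reaction energy go along with the barrier here?

Among the four paths, in every pair that differs in both, the lower barrier in electronic energy above the separated molecules at ωB97M-V/def2-TZVP//B3LYP-D3(BJ)/def2-SVP in the gas phase goes with the lower reaction energy between the separate, relaxed molecules of the two sides.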